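`COC(=O)C[C:4]1=[CH:9][O:7][C:2]1(C)C`

Two methyl groups sit on C2 of the reactant, and a methylene group carrying the ester group sits on C4, in the step `COC(=O)C[C:4]1=[CH:9][O:7][C:2]1(C)C>>COC(=O)C[C:4]([CH:9]=[O:7])=[C:2](C)C`. C9 bears one hydrogen and is joined to O7 and, by the drawn double bond, to C4. The reactant holds a four-membered ring of three carbons and one oxygen. The ester group stands outside that ring, one methylene away from C4, and none of its bonds changes in the drawing. As drawn, from left to right, this step is a four-electron ring opening of a 2H-oxete.

The drawing requires that O7-C2 breaks. In the same step C4-C2 rises to a double bond, O7-C9 rises to a double bond, and C9-C4 drops to a single bond. How high does the saddle point between these two structures lie? And what exactly is meant by that height, when one saddle point can be quoted as several correct numbers? The phrase "the barrier" needs a convention before it can carry a figure. Here, unless something else is named, an energy here is an electronic energy at ωB97M-V/def2-TZVP on geometries from B3LYP-D3(BJ)/def2-SVP in the gas phase and a barrier is counted from the reactant at its lowest located minimum.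

On that footing, the calculation places the step at a barrier that comes to 28.8 kcal/mol in electronic energy above the reactant at its lowest located minimum at ωB97M-V/def2-TZVP//B3LYP-D3(BJ)/def2-SVP in the gas phase. Does this figure stay put when the energies of the same structures are taken at other levels? Level after level on the same structures (the saddle point and the minima on both sides, from B3LYP-D3(BJ)/def2-SVP), the barrier in electronic energy above the reactant at its lowest located minimum in the gas phase reads 24.8 kcal/mol at B3LYP-D3(BJ)/def2-SVP, 24.2 kcal/mol at B3LYP-D3(BJ)/6-31G(d), 32.5 kcal/mol at M06-2X/6-31G(d), 28.8 kcal/mol at ωB97X-D/def2-TZVP and 28.8 kcal/mol at ωB97M-V/def2-TZVP.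

Each of these values can also be set against the level that supplied the geometries. First, with B3LYP-D3(BJ)/def2-SVP as the reference, B3LYP-D3(BJ)/6-31G(d)//B3LYP-D3(BJ)/def2-SVP moves the barrier, counted from the reactant at its lowest located minimum, by no more than 0.6 kcal/mol, in electronic energy in the gas phase: the two values count as about the same. Second, with B3LYP-D3(BJ)/def2-SVP as the reference, M06-2X/6-31G(d)//B3LYP-D3(BJ)/def2-SVP gives a barrier, counted from the reactant at its lowest located minimum, that is 7.7 kcal/mol higher, in electronic energy in the gas phase. Third, with B3LYP-D3(BJ)/def2-SVP as the reference, ωB97X-D/def2-TZVP//B3LYP-D3(BJ)/def2-SVP gives a barrier, counted from the reactant at its lowest located minimum, that is 4.0 kcal/mol higher, in electronic energy in the gas phase. These figures describe one saddle point on one set of geometries, and which level is right stays an open question.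

Where does the step lead? The path ends at `COC(=O)C[C:4]([CH:9]=[O:7])=[C:2](C)C`, where C9 is double-bonded to O7, C4 is double-bonded to C2, and the methylene group with its ester group still stands on C4. How does the energy of this end of the path compare with that of the reactant? The step has a reaction energy of -18.5 kcal/mol in electronic energy between the minima at the two ends of the path at ωB97M-V/def2-TZVP//B3LYP-D3(BJ)/def2-SVP in the gas phase. The geometry's own level gives a reaction energy of -23.2 kcal/mol in electronic energy between the minima at the two ends of the path at B3LYP-D3(BJ)/def2-SVP in the gas phase.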